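The question is which bonds change in `[CH:1]#[N+:6][NH-:7].C1CC1[CH:8]=[CH2:5]>>C1CC1[C@@H:8]1[NH:7][N:6]=[CH:1][CH2:5]1`, what barrier this step has in two kinds of calculation, and what to allow for on a next step of its class.

The nitrile imine `[CH:1]#[N+:6][NH-:7]` carries hydrogen as its only substituent. C1 bears one hydrogen and is triply bonded to N6, N6 bears the formal positive charge, and N7, joined to N6, bears one hydrogen and the formal negative charge. The alkene `[CH2:5]=[CH:8]C1CC1` has its double bond between C5 and C8. C5 is a methylene end with two hydrogens. C8 bears one hydrogen and a cyclopropyl group, a saturated ring of three carbons. The cyclopropyl group stands directly on C8.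

The step drawn here, read from left to right, is a 1,3-dipolar cycloaddition of a nitrile imine to an alkene.

The two ends of the nitrile imine meet the two carbons of the double bond. At one end, the new bond C1-C5 forms, joining the carbon end of the nitrile imine to the methylene end of the alkene. At the other end, the new bond N7-C8 forms, joining the nitrogen end to the carbon that bears the cyclopropyl group. The triple bond C1-N6 drops to a double bond, and C5-C8 drops to a single bond. No hydrogen changes place, the cyclopropyl ring stays as drawn, and the two formal charges are gone.

The product `[CH:1]1=[N:6][NH:7][C@@H:8](C2CC2)[CH2:5]1` holds a new ring of five atoms. In it C1 bears one hydrogen and a double bond to N6, C5 is a ring methylene, N7 bears its hydrogen, and C8 bears the cyclopropyl group, with a defined configuration as drawn.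

Counted from the separated molecules: electronic energies, gas phase, geometries from B3LYP-D3(BJ)/def2-SVP throughout. +3.6 kcal/mol: by so much this step's barrier moves from B3LYP-D3(BJ)/def2-SVP, 4.6 kcal/mol, to ωB97M-V/def2-TZVP, 8.2 kcal/mol. The 173 steps of its class computed alike show +3.7 kcal/mol in the median for that change, eight of ten between +3.0 kcal/mol and +5.3 kcal/mol: this step lies inside that span. What to allow for on a next step of this class computed alike: 1.6 kcal/mol around the barrier at B3LYP-D3(BJ)/def2-SVP with the class's median added, as in eight of ten or more of these steps. For this step too the sum came within the allowance: 8.3 kcal/mol, 0.1 kcal/mol from its barrier at ωB97M-V/def2-TZVP.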